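`COC[c:1]1[n:2][s:9][c:3](=O)[o:8]1>>COC[C:1]#[N+:2][S-:9].O=[C:3]=[O:8]`

`O=[c:3]1[o:8][c:1](-c2ccccc2Cl)[n:2][s:9]1>>O=[C:3]=[O:8].Clc1ccccc1[C:1]#[N+:2][S-:9]`

As drawn, from left to right, either reaction is a loss of carbon dioxide from a 1,3,4-oxathiazol-2-one to a nitrile sulfide.

The methoxymethyl member and the 2-chlorophenyl member differ at one position, the group on C1; every other atom of the two reactants is the same. In the methoxymethyl member, C1 carries a methylene carbon that bears a methoxy oxygen; in the 2-chlorophenyl member, C1 carries a benzene ring directly, with a chlorine on the ring carbon next to the point of attachment. Each reactant is built on a five-membered ring. Going round it from C1, the other ring atoms are N2, S9, C3 and O8, and C3 also bears a carbonyl oxygen outside the ring. In both members two ring bonds break, C1-O8 and S9-C3, and no bond forms between atoms that were apart. The ring thereby opens into two products. C1, N2 and S9 stay joined as a chain: C1-N2 becomes a triple bond, N2 carries a formal positive charge and S9 a formal negative one. C3 and O8, with the carbonyl oxygen, make up carbon dioxide, in which C3-O8 becomes a double bond. The varied group sits on C1, an atom that loses a bond, and it stays there in the nitrile sulfide.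

The geometries come from B3LYP-D3(BJ)/def2-SVP for both levels; the kind of energy and the medium stay the same throughout: electronic energy, in the gas phase; either member's barrier starts from the reactant at its lowest located minimum; no lower barrier is named where the two lie within 1.0 kcal/mol.

The methoxymethyl member comes to a barrier of 41.1 kcal/mol at M06-2X/def2-TZVP, the 2-chlorophenyl member to one of 37.4 kcal/mol; between the two lies a gap of 3.7 kcal/mol, the 2-chlorophenyl member being the lower.

For the methoxymethyl member the barrier at ωB97M-V/def2-TZVP is 41.9 kcal/mol, for the 2-chlorophenyl member it is 38.3 kcal/mol; the 2-chlorophenyl member's is the lower by 3.6 kcal/mol.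

From M06-2X/def2-TZVP to ωB97M-V/def2-TZVP the methoxymethyl member's barrier moves by +0.8 kcal/mol and the 2-chlorophenyl member's by +0.9 kcal/mol; the gap, the 2-chlorophenyl member's barrier less the methoxymethyl member's, goes from -3.7 kcal/mol to -3.6 kcal/mol: a move of 0.1 kcal/mol.

With 189 pairs of 157 reactions of this class counted, the median size of a barrier's move is 1.1 kcal/mol, that of a gap's move 0.1 kcal/mol; 0.3 kcal/mol or less is the move of eight gaps in ten; 97 of the pairs have a gap that is called at M06-2X/def2-TZVP: at ωB97M-V/def2-TZVP the order is kept in 96 of these, turned round in none and too close to call in 1; the count takes in this pair too.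

With a further pair of the class in view, the gap at ωB97M-V/def2-TZVP is usually found within 0.3 kcal/mol of the gap at M06-2X/def2-TZVP; against a gap's 0.1 kcal/mol, a barrier's own median move is 1.1 kcal/mol: twice as much or more; none of these numbers says how accurate either level is.

This pair's gap moves by 0.1 kcal/mol, within the allowance of 0.3 kcal/mol; the pair's order holds: the 2-chlorophenyl member has the lower barrier at M06-2X/def2-TZVP and at ωB97M-V/def2-TZVP.

How often such an estimate holds was counted on some computed cases of the class; for further cases it may hold less often.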